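`C[CH:2]=[C:1]=O.FC(F)(F)[CH:9]=[O:6]`

Two bonds have to be made in this reaction: C2-C9 forms, and C1-O6 forms. Two others remain between the same atoms: C2-C1 drops to a single bond, and C9-O6 drops to a single bond. The whole change is drawn as `C[CH:2]=[C:1]=O.FC(F)(F)[CH:9]=[O:6]>>C[C@@H:2]1[C:1](=O)[O:6][C@H:9]1C(F)(F)F`.

One reactant is methylketene, `C[CH:2]=[C:1]=O`. In it, C1 is the central carbon of a cumulated chain, with a double bond to C2 and a double bond to a terminal oxygen that bears no label. C2 is the end carbon of that chain, and it holds one hydrogen and a methyl group.

The other reactant is trifluoroacetaldehyde, `FC(F)(F)[CH:9]=[O:6]`. Its carbonyl group joins C9 and O6 by a double bond, and C9 holds one hydrogen and the trifluoromethyl group.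

The product, `C[C@@H:2]1[C:1](=O)[O:6][C@H:9]1C(F)(F)F`, is a cyclic ester with a four-membered ring of three carbons and one oxygen. Read around that ring, the atoms run C1, C2, C9, O6 and back to C1. C1 is the carbonyl carbon of the ester, and the unlabelled oxygen of methylketene stays on it as the carbonyl oxygen, outside the ring. O6, the carbonyl oxygen of the aldehyde, is the ring oxygen of the ester.

The methyl group stays on C2, which stands next to the carbonyl carbon. The trifluoromethyl group stays on C9, which stands next to the ring oxygen, and its three fluorines stay on their carbon. C2 and C9 are neighbours in the ring, and each keeps its one hydrogen. Both are stereocentres in the product, and the drawing specifies a configuration at each. All ten non-hydrogen atoms of the two reactants stand in the product.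

For this reaction's class there is a card, counted over 31 reactions that we computed ourselves; as drawn, each is a [2+2] cycloaddition of a ketene with a carbonyl compound to a beta-lactone, and each has a path that joins its two ends; all of them pair a monosubstituted ketene with an aliphatic aldehyde, come from parent structures in which the group on the ketene's end carbon and the group on the aldehyde's carbonyl carbon are varied, and have 9 to 12 non-hydrogen atoms in all. A barrier counts from the separated molecules; all energies are electronic, at ωB97M-V/def2-TZVP//B3LYP-D3(BJ)/def2-SVP in the gas phase. From 11.7 kcal/mol to 23.1 kcal/mol run the middle eight tenths of the card's barriers; the median of all is 17.9 kcal/mol. The card's test on itself: each member is left out in turn and given the median of the others; the mean absolute error is 3.3 kcal/mol, and 48% of the estimates lie within two kcal/mol. Made without this reaction, the estimate is 17.8 kcal/mol. Its calculated barrier is 17.9 kcal/mol. Against the card's middle eight tenths this barrier lies inside the span. The estimate came out 0.1 kcal/mol too low, a miss smaller than the card's mean error of 3.3 kcal/mol. At the saddle point, C2-C9 measures 2.10 Å to 2.45 Å in eight of ten of the card's reactions, 2.33 Å by the card's estimate and 2.03 Å in the calculation; C1-O6 measures 1.68 Å to 2.10 Å in eight of ten of the card's reactions, 1.81 Å by the card's estimate and 2.10 Å in the calculation. By how far its bonds have changed, this is an early transition state.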